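`[H]/N=[C:2](/C(N)=O)[C:8](=[O:7])[NH:4]C`

Read the drawing from C2 and C8: `[H]/N=[C:2](/C(N)=O)[C:8](=[O:7])[NH:4]C>>[O+:7]#[C-:8].[H]/N=[C:2](/C(N)=O)[NH:4]C`. C2 is an imine carbon: it bears a double bond to a nitrogen that carries one hydrogen, and it bears a primary amide group. Its third neighbour is C8, the carbonyl carbon of a second amide group, with O7 as the carbonyl oxygen and N4 as the amide nitrogen. N4 carries one hydrogen and one methyl group. The steps of one class all share one pattern of changing bonds between the same elements; in this step a carbon-nitrogen bond forms, a carbon-carbon bond breaks, a carbon-nitrogen bond breaks and a carbon-oxygen double bond becomes a triple bond; the members are steps that start from one molecule, taken from a public data set and computed anew. In the steps of one class the same bonds change and the same ones share an atom; the members have at most 10 non-hydrogen atoms.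

The reactant is one open-chain molecule, and the step splits it into two molecules. Nothing comes in from outside: the atoms of the reactant are shared out between the two products. C8 is bonded to C2, N4 and O7 in the reactant and to O7 alone in the product. C8-C2 breaks, N4-C8 breaks, and N4-C2 is the new bond. At the saddle point C2, C8 and N4 form a three-membered ring, with O7 outside it. The small product is carbon monoxide, drawn with a triple bond between C8 and O7, a negative formal charge on C8 and a positive one on O7. In the large product, an amidine, C2 now bears N4 where C8 stood.

In this class one molecule passes through the saddle point; level, geometries and harmonic frequencies: B3LYP-D3(BJ)/def2-SVP; an ideal gas, 298.15 K, 1 atm; barriers count from the minimum at the reactant end of the path. From electronic to Gibbs free energy a barrier adds three changes: zero-point energy, thermal enthalpy, and entropy times minus the temperature. The electronic barrier of this step, 74.9 kcal/mol, becomes 72.1 kcal/mol in free energy: the correction amounts to -2.8 kcal/mol. 61 steps of the class are counted: their median correction is -2.4 kcal/mol, and four of five run from -3.4 kcal/mol to -1.4 kcal/mol; this step's correction lies inside that range. On a further step of the class take 2.4 kcal/mol off the electronic barrier and keep a margin of 1.0 kcal/mol: that held in at least four of five counted steps. Applied here the rule yields 72.5 kcal/mol, the calculation 72.1 kcal/mol; that leaves 0.4 kcal/mol, which is inside the margin.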